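The discussion opens on the bonds that form and break in a single palladium complex: `[Pd+:4]<-1<-2([c:6]3ccccc3CN3C(N(C)c4c(csc4)S3(=O)=O)=O)(<-[P:2](C)(CC[P:3]2(C)C)C)<-[CH2:1]=[CH:5]1C(=O)OC>>[Pd+:4]<-1<-2<-3(<-[P:3](CC[P:2]3(C)C)(C)C)[C@H:5](C(=O)OC)[CH2:1][c:6]32c(ccc[cH]31)CN1S(=O)(=O)c2c(N(C)C1=O)csc2`. In the drawing C6-C1 forms while Pd4-C1 breaks and Pd4-C6 loosens. The drawing shows an insertion of an alkene into a bond between cationic palladium and an aryl carbon. At the start Pd4 holds bis(dimethylphosphino)ethane, alongside the aryl carbon C6 and the alkene carbons C1 and C5. OrbMol v2 (a neural network potential) produced structures and energies. The whole bears one positive charge in all, and no counterion was included. The alkene carbon C5 bears a methyl ester, and C1 is the unsubstituted end. On the aryl ring, the carbon beside C6 carries a methylene group that leads to a nitrogen of a sulfonyl-containing ring fused to a thiophene. The alkene starts in the plane of the other ligands, so no turn from an upright form is in the barrier. On Pd4, C6 lies opposite P2 at the start and C5 opposite P3 at the end; forms with the ligands rearranged were not examined. At the end the ring that moved is held side-on by Pd4, through C6 and a neighbouring carbon, drawn as two arrows.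

The forecaster had the structures, the type of step, the method and a remark on the start, but no number. The forecaster judged that the aryl carbon would attack the electrophilic unsubstituted end of the acrylate, leaving the metal on the carbon stabilised by the carbonyl. It reasoned that the cationic metal activated the alkene and that the strongly donating chelate loosened the metal-aryl bond, both of which favoured easy migration. The forecaster also reasoned that those same donors made the metal less electrophilic, and that this kept the barrier from being tiny. It took the side arm to turn the aryl ring out of the coordination plane, which suited migration and added only slight crowding. For the product, it weighed the new carbon-carbon sigma bond against the lost alkene pi bond and thought the weak contact between metal and arene would temper the energy released. At the transition state, it pictured the metal still in contact with the aryl carbon, with that bond only slightly stretched.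

The calculation first tests the forecast on the distances. C6-C1 is 2.68 Å in the starting form, 2.03 Å at the top of the barrier and 1.52 Å in the final form. The guess of 2.04 Å for C6-C1 at the saddle came out 0.01 Å too long. Pd4-C6 is 2.07 Å in the starting form and 2.13 Å at the top of the barrier. On Pd4-C6 at the transition state the forecaster said 2.14 Å, which is 0.01 Å too long. The remaining contacts around the metal complete the picture. At the top of the barrier Pd4-C1 stands at 2.33 Å; it is 2.36 Å in the starting form and 2.72 Å in the final form. C5-C1 measures 1.42 Å at the top of the barrier, against 1.36 Å in the starting form and 1.53 Å in the final form. Pd4-C5 moves from 2.14 Å at the top of the barrier to 2.09 Å in the final form. The chelate comes next. Pd4-P2 reads 2.29 Å at the top of the barrier, against 2.37 Å in the starting form and 2.23 Å in the final form. OrbMol v2 was fitted to ωB97M-V/def2-TZVPD, and a small network taught at that level on like steps corrected the electronic energies. At the top of the barrier Pd4-P3 is 2.29 Å; it is 2.25 Å in the starting form and 2.36 Å in the final form. The zero is the starting form, in gas-phase electronic energy. The step crosses a 9.2 kcal/mol barrier. The barrier belongs to a single starting conformer. The forecast of 13.5 kcal/mol for the barrier was 4.3 kcal/mol too high. The second minimum sits 13.4 kcal/mol below the first. The guess for end minus start, -15.0 kcal/mol, lay 1.6 kcal/mol too low.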